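On the board we have `FC(F)(F)[C:9]([CH:6]=[CH2:1])=[CH2:5].CC(=O)OC[CH:2]=[O:8]>>CC(=O)OC[C@H:2]1[CH2:1][CH:6]=[C:9](C(F)(F)F)[CH2:5][O:8]1`. The trifluoromethyl group stands on C9, directly next to the reacting methylene end C5, while the other reacting end, C1, has the hydrogen-bearing C6 as its neighbour. On the aldehyde, the acetoxymethyl group stands on C2, the carbon that carries the double bond to O8. As drawn, from left to right, this step is a hetero-Diels-Alder reaction of a diene with a heterodienophile. C1-C2 forms, C5-O8 forms, and a six-membered ring closes; C6-C9 rises to a double bond, while C1-C6, C9-C5 and C2-O8 each drop to a single bond.

The transition state on this path is exo, with the acetoxymethyl group as the reference, and its reacting atoms form a ring of six. How high does this saddle point stand? Which of its numbers do we call the barrier, and from which zero do we count it?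

We need a convention before we write any energy down. The setting, unless another is named: electronic energy, ωB97M-V/def2-TZVP//B3LYP-D3(BJ)/def2-SVP, the gas phase, with a barrier measured from the separated molecules. We begin with the bare electronic energy, where the calculation gives a barrier of 23.4 kcal/mol above the separated molecules, in electronic energy at ωB97M-V/def2-TZVP//B3LYP-D3(BJ)/def2-SVP in the gas phase. Next on our list comes a barrier of 25.8 kcal/mol above the separated molecules, in electronic energy with zero-point energy at ωB97M-V/def2-TZVP//B3LYP-D3(BJ)/def2-SVP in the gas phase. The enthalpy entry is a barrier of 24.9 kcal/mol above the separated molecules, in enthalpy at ωB97M-V/def2-TZVP//B3LYP-D3(BJ)/def2-SVP in the gas phase.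

Next comes the quantity that enters the rate constant: the difference between the transition state and the chosen starting point at a given temperature and pressure. The harmonic treatment gives us a barrier of 39.3 kcal/mol above the separated molecules, in free energy (harmonic, 1 atm) at ωB97M-V/def2-TZVP//B3LYP-D3(BJ)/def2-SVP in the gas phase. Treating the low modes differently brings us to a barrier of 40.3 kcal/mol above the separated molecules, in free energy (low modes after Grimme, 1 atm) at ωB97M-V/def2-TZVP//B3LYP-D3(BJ)/def2-SVP in the gas phase. With a change of standard state, we arrive at a barrier of 37.4 kcal/mol above the separated molecules, in free energy (harmonic, 1 M) at ωB97M-V/def2-TZVP//B3LYP-D3(BJ)/def2-SVP in the gas phase. Its low-mode counterpart is a barrier of 38.4 kcal/mol above the separated molecules, in free energy (low modes after Grimme, 1 M) at ωB97M-V/def2-TZVP//B3LYP-D3(BJ)/def2-SVP in the gas phase.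

Now the zero. The two molecules also form a complex at the reactant end of the path, and that minimum is a starting point of its own. Counting from it, we find a barrier of 29.1 kcal/mol above the complex of the two partners, in electronic energy at ωB97M-V/def2-TZVP//B3LYP-D3(BJ)/def2-SVP in the gas phase. The same complex as zero carries a barrier of 33.4 kcal/mol above the complex of the two partners, in free energy (harmonic, 1 M) at ωB97M-V/def2-TZVP//B3LYP-D3(BJ)/def2-SVP in the gas phase.

Where does the step lead? The path has a reaction energy that comes to -16.7 kcal/mol between the minima at the two ends of the path, in electronic energy at B3LYP-D3(BJ)/def2-SVP in the gas phase. The step has a reaction energy that comes to -18.0 kcal/mol between the minima at the two ends of the path, in electronic energy at ωB97M-V/def2-TZVP//B3LYP-D3(BJ)/def2-SVP in the gas phase.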